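The forecaster could see the drawn structures and the two bonds that change, and it could see no number from the calculation. The drawing is this: `O1[C@H](C[N:4](Cc2c(Br)cccc2)Cc2ccccc2)CN(C1=O)C.[CH3:7][Br:5]>>CN1C[C@@H](C[N@@+:4](Cc2ccccc2)(Cc2ccccc2Br)[CH3:7])OC1=O.[Br-:5]`.

The step is an SN2 attack on an alkyl halide by a tertiary amine.

What do the structures show? N4 carries three carbon groups: a benzyl group, a benzyl group with bromine on its ring, and a methylene linked to a five-membered cyclic carbamate. C7 is the carbon of the bromomethane, joined to Br5. In the product N4 bears C7 as a fourth carbon group and a positive formal charge, and Br5 stands alone as bromide. Two bonds change: N4-C7 forms and C7-Br5 breaks.

How high should the barrier be? The forecaster reasoned that two neutral molecules generate a pair of opposite charges here, and it expected the transition state to pay for that separation. It judged methyl a small electrophile, so the penalty for reaching the carbon should be moderate. The forecaster thought the large framework around N4 would help by supporting the positive charge. It reasoned that joining two molecules into one would cost translational and rotational entropy, and that this cost would come on top of the electronic barrier. The forecaster concluded with one figure for the free-energy barrier.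

How long should the two changing bonds be at the saddle point? The forecaster pictured C7-Br5 stretched well past its reactant length, with substantial ionic character. It expected N4-C7 to be longer than in the product and well developed.

What stands behind the numbers that answer these questions?

Both energies and geometries were produced by OrbMol v2 (a neural network potential).

Numbers mean gas-phase free energy (1 atm, 298 K, low modes treated after Grimme), measured from the separate molecules, save where noted.

What is the barrier, then? The calculation shows a 42.7 kcal/mol barrier. The blind forecast of 29.0 kcal/mol for the barrier came out 13.7 kcal/mol too low. The path was followed from one starting conformer.

What does the saddle point look like? The three reacting atoms stand with N4-C7-Br5 at 173° at the saddle point.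

Bond orders (Wiberg) and charges were computed with GFN2-xTB. The bonding there comes to an N4-C7 bond order of 0.40 at the transition state and a C7-Br5 bond order of 0.53.

How long is the breaking bond? The reactant side has C7-Br5 of length 1.94 Å at the start of the path, and the saddle point has C7-Br5 of length 2.51 Å at the saddle. The guess of 2.48 Å for C7-Br5 ended up 0.03 Å too short.

And the forming bond? The optimised structures show an N4-C7 length of 1.50 Å at the product end of the path and N4-C7 at 1.93 Å in the transition state. The guess of 2.08 Å for N4-C7 turned out 0.15 Å too long. The potential mimics ωB97M-V in def2-TZVPD.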